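Every bond persists through the step, and the structure at the end carries the same drawing as the one at the start, with the same rings, the same substituents and the same connections. The step, each time, is a turn about the bond that joins two aromatic rings, by way of the flat form. The first subject is `c1n[c:4]([c:1]([o:7]1)-[c:6]1[c:3](SC)ccc[cH:8]1)-[c:2]1cc(OC)c(OC)c(c1)OC`, case A, in which a five-membered ring of oxygen, nitrogen and carbon meets a benzene ring at the axis. The second is `[c:10]1(-[c:11]2[c:13](Cl)ccc[cH:9]2)[n:15]c(C2CC2)[nH][c:14]1-c1nc(nc[cH:12]1)NCCNC(=O)NC(C)(C)C`, case B, in which a five-membered ring holding two nitrogens meets a benzene ring at the axis. Behind the energies and geometries stands a neural network potential named OrbMol v2. Alike in both drawings is the pattern around the axis: each ring offers it a pair of flanking positions, and on the five-membered side one of them carries a further ring. The drawings part in the heteroatom beside the axis and in the substituent on the benzene ring. Away from the axis, case A has three methoxy groups on its outer ring, whereas case B has a cyclopropyl group on the five-membered ring and a urea chain on a pyrimidine ring. These molecules differ in more than the groups beside the axis. Next to the axis of case A, C4 bears an aryl ring, O7 is bare, C3 bears a sulfur substituent and C8 bears a hydrogen. At the transition state C4 of case A faces C8 and O7 faces C3. In the first minimum the twist about C1-C6 of case A is about 85°, at the saddle point 0°, in the second minimum about 60°. C2-C4 of case A turns as well on the way. On the edge where C4 of case A faces C8, the closest contact at the transition state is C2···H8 at 2.36 Å. The potential stands in for ωB97M-V with def2-TZVPD. The account of the second path follows the same order. Of the four atoms beside the axis of case B, C14 bears an aryl ring, N15 is bare, C13 bears a chlorine and C9 bears a hydrogen. Going through the plane brings C14 of case B past C9 and N15 past C13. In the first minimum the twist about C10-C11 of case B is about 75°, at the transition state 9°, in the second minimum about 90°. Where C14 of case B passes C9, the nearest approach is H12···H9 at 2.01 Å. Gas-phase electronic energy is meant, counted from the starting minimum. The calculation yields a barrier of 6.8 kcal/mol for case A and a 12.0 kcal/mol barrier for case B. A single starting conformer stands behind each barrier. End minus start of case A comes to 0.2 kcal/mol, and the two count as level. The end of case B lies 1.3 kcal/mol above the start. From case A to case B the barrier goes up by 5.2 kcal/mol. Both paths set the ring-bearing carbon against the hydrogen-bearing carbon and the bare ring atom against the substituted carbon. One way over the top was located in each molecule, and more may exist.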